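`C/[C:2](C[C:6](=O)[NH2:8])=[CH:3]\N`

The forecaster thought first of what the product would have to give up. It reasoned that the amide would lose the pairing of N8 with the carbonyl group. It reasoned that the enamine would lose its conjugation once C3 became saturated. It held that a three-membered ring carrying a carbonyl group would be costly to make. The forecaster judged that the two new bonds would not pay for all this. It concluded that the step should be strongly endothermic. From there the forecaster inferred that the transition state should be late. It pictured the ring bond as largely made and the amide nitrogen as mostly detached. It expected a very high barrier for a reorganization of three bonds through a tight geometry. It guessed a contracted but still long distance between C6 and C2. It guessed that the amide bond would be stretched well beyond its starting length.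

Now I go through it myself. I start with `C/[C:2](C[C:6](=O)[NH2:8])=[CH:3]\N`. C2 is the substituted alkene carbon. It carries a methyl group and the methylene group that leads to C6. C3 is the other alkene carbon and bears an amino group. C6 is the amide carbon, and N8 is its nitrogen.

I write down the product, `C[C:2]1([CH:3](N)[NH2:8])C[C:6]1=O`. C6-C2 forms. That closes a ring of three carbons: C2, the methylene carbon, C6. N8-C3 forms, so C3 ends up with two amino groups. C6-N8 breaks. C2-C3 drops to a single bond. The reacting atoms C2, C3, N8 and C6 make a ring of four at the saddle point. I commit to that map.

Next I look at the geometry. The amide starts with C6-N8 measuring 1.36 Å at the reactant end of the path. The calculation gives C6-C2 at 1.72 Å and N8-C3 at 1.83 Å and C6-N8 at 1.56 Å at the transition state. I note the finished bonds too: the calculation gives C6-C2 measuring 1.48 Å at the product end of the path and N8-C3 measuring 1.46 Å.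

How far has each bond changed? One convention: by bond order is meant the Wiberg bond order in the IAO basis, by charge the IAO charge, at B3LYP-D3(BJ)/def2-SVP. The calculation finds that C6-C2 stands at 62% of its change in bond order at the transition state. Then N8-C3 stands at 54% of its change in bond order, and C6-N8 stands at 36% of its change in bond order. For the set, on average the three forming and breaking bonds stand at 51% of their change in bond order. The former double bond shows a bond order of 1.08 for C2-C3.

What moves in the mode? The saddle point has a single imaginary frequency of 498i cm-1. In that motion N8-C3 makes up 72% of the stretching of the three forming and breaking bonds in the imaginary mode. As for the course, the path has a single stage.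

Now the energy. A second convention: what follows is electronic energy at M06-2X/def2-TZVP on geometries from B3LYP-D3(BJ)/def2-SVP in the gas phase wherever nothing else is named, with each barrier counted from the minimum at the reactant end of the path. The calculation gives a barrier of 72.2 kcal/mol in electronic energy above the minimum at the reactant end of the path at M06-2X/def2-TZVP//B3LYP-D3(BJ)/def2-SVP in the gas phase. I check the other functionals: the same saddle point gives a barrier in electronic energy above the minimum at the reactant end of the path in the gas phase of 71.9 kcal/mol at B3LYP-D3(BJ)/def2-SVP, 71.9 kcal/mol at ωB97M-V/def2-TZVP and 72.2 kcal/mol at M06-2X/def2-TZVP. From end to end the calculation gives a reaction energy of 41.6 kcal/mol in electronic energy between the minima at the two ends of the path at M06-2X/def2-TZVP//B3LYP-D3(BJ)/def2-SVP in the gas phase.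

Now I take the guesses one by one. On the height: the blind forecast of 62.0 kcal/mol for the barrier in electronic energy above the minimum at the reactant end of the path at M06-2X/def2-TZVP//B3LYP-D3(BJ)/def2-SVP in the gas phase came out 10.2 kcal/mol too low. On the ring bond: the blind forecast of 2.05 Å for C6-C2 at the transition state came out 0.33 Å too long. On the amide bond: the forecast of 1.95 Å for C6-N8 came out 0.39 Å too long. On the place of the saddle point: the blind forecast that the transition state would be late does not hold: this is a central transition state.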